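On the left of `COC(=O)[CH:9]=[N+:7]=[N-:8].CC[CH:4]=[S:3]>>CC[C@@H:4]1[N:8]=[N:7][C@H:9](C(=O)OC)[S:3]1`, C9 carries an ester group and one hydrogen. It is bonded to N7, which in turn is bonded to the terminal atom N8. N7 bears a formal plus charge and N8 a formal minus charge. In the other molecule, C4 carries an ethyl group and one hydrogen and has a double bond to S3.

The step drawn here, read from left to right, is a 1,3-dipolar cycloaddition of a diazo compound to a thiocarbonyl group.

Reading across the arrow, C9-S3 and N8-C4 are the two new bonds, and C9, N7, N8, C4 and S3 are closed into one ring. S3-C4 and C9-N7 each drop to a single bond. The ester group stays on C9 and the ethyl group stays on C4. In the calculation, the reacting atoms at the transition state form a ring of five atoms.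

How high does this saddle point stand? What follows is electronic energy at ωB97M-V/def2-TZVP on geometries from B3LYP-D3(BJ)/def2-SVP in the gas phase wherever nothing else is named, with each barrier counted from the separated molecules. The climb to the saddle point comes out as a barrier in electronic energy above the separated molecules at ωB97M-V/def2-TZVP//B3LYP-D3(BJ)/def2-SVP in the gas phase that comes to 7.8 kcal/mol.

From where else can the count begin? The path has a minimum at its reactant end, the complex of the two partners. The same saddle point has a barrier in electronic energy above the complex of the two partners at ωB97M-V/def2-TZVP//B3LYP-D3(BJ)/def2-SVP in the gas phase that comes to 13.3 kcal/mol. How far apart do the two starting points lie? Counted from the complex of the two partners the barrier in electronic energy at B3LYP-D3(BJ)/def2-SVP in the gas phase is 8.0 kcal/mol higher than counted from the separated molecules. The depth of the complex is no sharp number here: in a double-zeta basis close partners borrow each other's basis functions, and that lowers both the complex and the transition state by a few kcal/mol against the separated molecules.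

What becomes of the number when the structures stay fixed and the method for the energy changes? Keeping the structures of the saddle point and of the minima on both sides as B3LYP-D3(BJ)/def2-SVP gave them, the barrier in electronic energy above the separated molecules in the gas phase is 3.1 kcal/mol at B3LYP-D3(BJ)/def2-SVP, 2.4 kcal/mol at B3LYP-D3(BJ)/6-31G(d), 6.7 kcal/mol at M06-2X/6-311+G(d,p), 8.9 kcal/mol at ωB97X-D/6-311+G(d,p) and 7.8 kcal/mol at ωB97M-V/def2-TZVP.

How does each new level stand against the level of the geometry? In the first comparison, going from B3LYP-D3(BJ)/def2-SVP to B3LYP-D3(BJ)/6-31G(d)//B3LYP-D3(BJ)/def2-SVP, in electronic energy in the gas phase, moves the barrier, counted from the separated molecules, by 0.7 kcal/mol, which counts as about the same. In the second, going from B3LYP-D3(BJ)/def2-SVP to M06-2X/6-311+G(d,p)//B3LYP-D3(BJ)/def2-SVP, in electronic energy in the gas phase, raises the barrier, counted from the separated molecules, by 3.6 kcal/mol. In the third, going from B3LYP-D3(BJ)/def2-SVP to ωB97X-D/6-311+G(d,p)//B3LYP-D3(BJ)/def2-SVP, in electronic energy in the gas phase, raises the barrier, counted from the separated molecules, by 5.8 kcal/mol.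

Where does the step lead once the ring is closed? The ring closure has a -17.2 kcal/mol reaction energy in electronic energy between the minima at the two ends of the path at B3LYP-D3(BJ)/def2-SVP in the gas phase. The step has a -24.0 kcal/mol reaction energy in electronic energy between the minima at the two ends of the path at ωB97M-V/def2-TZVP//B3LYP-D3(BJ)/def2-SVP in the gas phase.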